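`FC(F)(F)[C:9]#[N+:5][S-:6].C1C[C:1](=[O:7])C1`

In the reaction as drawn, a trifluoromethyl group sits on C9 of one partner, and the carbonyl carbon C1 of the other partner is a member of a four-membered carbon ring: `FC(F)(F)[C:9]#[N+:5][S-:6].C1C[C:1](=[O:7])C1>>FC(F)(F)[C:9]1=[N:5][S:6][O:7][C:1]12CCC2`. As drawn, from left to right, this step is a 1,3-dipolar cycloaddition of a nitrile sulfide to a carbonyl group. This way round is one of two ways in which these two partners could add; calculation alone does not settle which way such partners take in an experiment.

The left-hand molecule with the fluorines is a nitrile sulfide, an open chain of three atoms: C9, N5 and S6. C9 is joined to N5 by a triple bond. N5 bears a formal positive charge, and S6, bonded to N5, bears a formal negative charge. Its partner is cyclobutanone, whose carbonyl group is C1 double-bonded to O7. The right-hand side holds a single molecule with two rings and no formal charges. The new ring has five members, in the order C9, N5, S6, O7, C1. C1 belongs to both rings, as a spiro centre. Two bonds form. C9-C1 joins the carbon end of the nitrile sulfide to the carbonyl carbon, and S6-O7 joins its sulfur end to the carbonyl oxygen. C1-O7 drops to a single bond. C9-N5 is a double bond in the product. The trifluoromethyl group now stands on a ring carbon, C9, directly beside the spiro centre.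

The two reaction energies told here are taken between the separate, relaxed molecules of the two sides, as the product side's energy less the reactant side's; the geometries, the harmonic frequencies and the energies all come from one level, B3LYP-D3(BJ)/def2-SVP in the gas phase; throughout this class two molecules become one. In electronic energy the reaction energy is -22.5 kcal/mol, with zero-point energy -18.8 kcal/mol: this step's correction comes to +3.7 kcal/mol. Joining two molecules into one turns part of their free motion into vibrations; each vibration holds zero-point energy even at absolute zero, and the product side carries more of that energy. Class aside, over 22,029 computed steps in which two molecules become one, none larger than 28 non-hydrogen atoms, the correction has a median of +4.5 kcal/mol, and four in five lie between +3.4 kcal/mol and +5.6 kcal/mol; for a similar step of a class not counted here: add 4.5 kcal/mol to its electronic reaction energy; margin 1.1 kcal/mol. That count is mostly of cycloadditions, though, and a whole class of any kind can lie outside its margin. Within the class, over 63 counted steps, the correction has its median at +3.7 kcal/mol; +3.1 kcal/mol to +4.6 kcal/mol holds four of five; this step's own correction lies inside that range. The class's rule gives a further step's reaction energy with zero-point energy as its electronic reaction energy plus 3.7 kcal/mol, give or take 0.9 kcal/mol, that range's farthest reach from its median; it is the correction's spread that the margin measures: how accurate the reaction energy is at this level is another matter. On this step the coarser rule gives -18.0 kcal/mol against -18.8 kcal/mol computed: 0.8 kcal/mol apart, inside the coarser rule's margin of 1.1 kcal/mol. With the class's median, -22.5 kcal/mol plus 3.7 kcal/mol, the estimate for this step, -18.8 kcal/mol, meets the computed value to the tenth; the nearer estimate is the class's. On the same geometries the more reliable ωB97M-V/def2-TZVP gives this step an electronic reaction energy of -33.7 kcal/mol.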